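`Clc1ccccc1[N:7]=[N+:2]=[N-:9].O=C(C(F)(F)F)[CH:4]=[CH2:6]`

In the azide, N7 carries a phenyl ring with a chlorine atom on the ring carbon next to the point of attachment; N2 is the central nitrogen, with a formal positive charge, and N9 is the terminal nitrogen, with a formal negative charge and no substituent. In the alkene, C4 carries a carbonyl group whose carbon also holds a trifluoromethyl group, and C6 is a methylene end. Each reactant has two unlike ends. The step as drawn is `Clc1ccccc1[N:7]=[N+:2]=[N-:9].O=C(C(F)(F)F)[CH:4]=[CH2:6]>>O=C(C(F)(F)F)[C@@H:4]1[N:7](c2ccccc2Cl)[N:2]=[N:9][CH2:6]1`. As drawn, from left to right, this step is a 1,3-dipolar cycloaddition of an azide to an alkene. Reading the product against the reactants, two bonds form: N7-C4 joins the nitrogen bearing the ring to the carbon bearing the carbonyl group, and N9-C6 joins the terminal nitrogen to the methylene end. C4-C6 drops to a single bond, and N7-N2 drops to a single bond as well. The product holds a five-membered ring of three nitrogens and two carbons. The formal charges of the azide are gone from it, and C4 is now a stereocentre, bearing hydrogen, the carbonyl group, N7 and C6. The drawing fixes the two ends of the step and leaves the route between them open: how high the path climbs, where along it the transition state lies, and in what order the two new bonds change. The level is B3LYP-D3(BJ)/def2-SVP in the gas phase, the energies are given in electronic energy and a barrier is counted from the complex of the two partners, unless something else is named. Bond orders are Wiberg bond orders in the IAO basis and charges are IAO charges. The atoms to look at are the pair N7 and C4 and the pair N9 and C6: at 1% of the stretch of the path in which the bonds change, the electronic energy at B3LYP-D3(BJ)/def2-SVP in the gas phase is 5.5 kcal/mol above the complex of the two partners, with N7-C4 at 2.60 Å (bond order 0.04), N9-C6 at 2.54 Å (0.07). Where does the transition state lie? The transition state lies at 47% of the stretch of the path in which the bonds change. Judged by how far the bond changes have come, the transition state is early. How do N7-C4 and N9-C6 stand at this point? At 47% of the stretch of the path in which the bonds change, the electronic energy at B3LYP-D3(BJ)/def2-SVP in the gas phase is 16.9 kcal/mol above the complex of the two partners, with N7-C4 at 2.21 Å (bond order 0.28), N9-C6 at 1.92 Å (0.50). The climb to this saddle point comes out as a barrier of 16.9 kcal/mol above the complex of the two partners, in electronic energy at B3LYP-D3(BJ)/def2-SVP in the gas phase, with a barrier of 21.0 kcal/mol above the complex of the two partners, in electronic energy at ωB97M-V/def2-TZVP//B3LYP-D3(BJ)/def2-SVP in the gas phase beside it. At 47% of the stretch of the path in which the bonds change, the path is not yet at its end: the energy there lies 29.2 kcal/mol above the minimum at the product end of the path. The step has a -12.3 kcal/mol reaction energy between the minima at the two ends of the path, in electronic energy at B3LYP-D3(BJ)/def2-SVP in the gas phase. Which of the two new bonds has come further at the transition state? At the transition state, N9-C6 is further along than N7-C4. Do the two new bonds change together or one after the other? Along the path N9-C6 changes before N7-C4. Where along the stretch does each of them reach the midpoint of its change? N9-C6 is half changed at 47% of the stretch of the path in which the bonds change, and N7-C4 is half changed at 66% of that stretch. The path has a single stage.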